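Which bonds have to be made and which broken in `Cl[C:4]1=[CH:6]C[CH:5]=[CH:2]1.C/[N:9]=[CH:1]/c1cccnc1>>C[N:9]1[C@H:5]2C[C@H:6]([C:4](Cl)=[CH:2]2)[C@@H:1]1c1cccnc1`? Read the labels and you have it. Two new bonds form, C6-C1 and C5-N9, and no bond breaks. Now look at what the drawing does to the rest: C6-C4 drops to a single bond, C2-C5 drops to a single bond, C1-N9 drops to a single bond, and C4-C2 rises to a double bond. On the left, C4 bears the chlorine, C1 bears the pyridine ring and N9 bears the methyl group. On the right, C4 still bears that chlorine, and the methylene carbon between C5 and C6 stays in place. As drawn, from left to right, this step is a hetero-Diels-Alder reaction of a diene with a heterodienophile.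

What stands at the top of the path? At the saddle point the reacting atoms form a ring of six atoms, and the shape is endo. That saddle point and the minima on both sides were optimised at B3LYP-D3(BJ)/def2-SVP, and every other level you meet here is a single point on those geometries. So here are the questions for today. How high is the barrier at the geometry's own level? What becomes of that number with another basis set, with another functional, or with both changed at once? And what is the reaction energy at each of these levels? One convention holds for all that comes next: the level is B3LYP-D3(BJ)/def2-SVP in the gas phase, the energies are given in electronic energy and a barrier is counted from the separated molecules, unless something else is named.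

We take the shifts before the barriers. Begin with B3LYP/def2-SVP, where the basis set stays that of the geometry's own level. What happens there? In electronic energy in the gas phase, the change from B3LYP-D3(BJ)/def2-SVP to B3LYP/def2-SVP//B3LYP-D3(BJ)/def2-SVP raises the barrier, counted from the separated molecules, by 14.0 kcal/mol. Now hold the functional with its dispersion term and change the basis set. Which way does the barrier shift this time? In electronic energy in the gas phase, the change from B3LYP-D3(BJ)/def2-SVP to B3LYP-D3(BJ)/6-31G(d)//B3LYP-D3(BJ)/def2-SVP raises the barrier, counted from the separated molecules, by 1.4 kcal/mol. Try a second basis set with that same functional: in electronic energy in the gas phase, the change from B3LYP-D3(BJ)/def2-SVP to B3LYP-D3(BJ)/def2-TZVP//B3LYP-D3(BJ)/def2-SVP raises the barrier, counted from the separated molecules, by 5.5 kcal/mol. Then you hold the basis set and change the functional: in electronic energy in the gas phase, the change from B3LYP-D3(BJ)/def2-SVP to PBE0-D3(BJ)/def2-SVP//B3LYP-D3(BJ)/def2-SVP lowers the barrier, counted from the separated molecules, by 2.7 kcal/mol. Last, both the functional and the basis set differ from those of the geometry's own level: in electronic energy in the gas phase, the change from B3LYP-D3(BJ)/def2-SVP to ωB97X-D/def2-TZVP//B3LYP-D3(BJ)/def2-SVP raises the barrier, counted from the separated molecules, by 9.3 kcal/mol.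

With the shifts in hand, you can turn to the barriers themselves. How high is the barrier at each level, taken in the same order with the geometry's own level in front? On the geometries optimised at B3LYP-D3(BJ)/def2-SVP, the saddle point's and those of the minima on both sides, the barrier in electronic energy above the separated molecules in the gas phase comes to 18.3 kcal/mol at B3LYP-D3(BJ)/def2-SVP, 32.3 kcal/mol at B3LYP/def2-SVP, 19.7 kcal/mol at B3LYP-D3(BJ)/6-31G(d), 23.8 kcal/mol at B3LYP-D3(BJ)/def2-TZVP, 15.6 kcal/mol at PBE0-D3(BJ)/def2-SVP and 27.6 kcal/mol at ωB97X-D/def2-TZVP.

Now the reaction energies, again in the same order. What separates the two sides of the step? The calculation opens this series with a -14.2 kcal/mol reaction energy in electronic energy between the separate, relaxed molecules of the two sides at B3LYP-D3(BJ)/def2-SVP in the gas phase. Next comes a -2.2 kcal/mol reaction energy in electronic energy between the separate, relaxed molecules of the two sides at B3LYP/def2-SVP//B3LYP-D3(BJ)/def2-SVP in the gas phase. Then you read a -12.8 kcal/mol reaction energy in electronic energy between the separate, relaxed molecules of the two sides at B3LYP-D3(BJ)/6-31G(d)//B3LYP-D3(BJ)/def2-SVP in the gas phase. The series continues with a -6.1 kcal/mol reaction energy in electronic energy between the separate, relaxed molecules of the two sides at B3LYP-D3(BJ)/def2-TZVP//B3LYP-D3(BJ)/def2-SVP in the gas phase. Beside it stands a -23.5 kcal/mol reaction energy in electronic energy between the separate, relaxed molecules of the two sides at PBE0-D3(BJ)/def2-SVP//B3LYP-D3(BJ)/def2-SVP in the gas phase. The series closes with a -13.7 kcal/mol reaction energy in electronic energy between the separate, relaxed molecules of the two sides at ωB97X-D/def2-TZVP//B3LYP-D3(BJ)/def2-SVP in the gas phase.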